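`O=c1o[cH:7][cH:8][cH:1][c:5]1C(F)(F)F.[CH:4]#[CH:6]>>O=C1O[C@H:7]2[CH:8]=[CH:1][C@:5]1(C(F)(F)F)[CH:4]=[CH:6]2`

`O=c1o[cH:7][cH:8][cH:1][c:5]1C(F)(F)F.c1coc([C:4]#[CH:6])n1>>O=C1O[C@@H:7]2[CH:8]=[CH:1][C@@:5]1(C(F)(F)F)[C:4](c1ncco1)=[CH:6]2`

The two reactions shown share their class: either one, taken from left to right as drawn, is a Diels-Alder reaction of a 2-pyrone with an alkyne.

Both reactions start from the same ring on the left-hand side: a six-membered pyrone, its carbonyl carbon flanked by the ring oxygen and by C5, which carries a trifluoromethyl group. From C5 the ring runs through C1, C8 and C7 back to the oxygen. Beside it stands an alkyne, with C4 triple-bonded to C6. In the hydrogen member that alkyne has a hydrogen on each end. In the oxazol-2-yl member C6 has its hydrogen and C4 carries an oxazol-2-yl group.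

The right-hand side of each reaction is one molecule, a bridged bicycle with C5 and C7 as bridgeheads, joined through C1 and C8, through C4 and C6, and through the carbonyl carbon and the ring oxygen. That side has two new bonds, C5-C4 and C7-C6. No link between two atoms is gone. C5-C1 and C8-C7 drop to single bonds, C1-C8 rises to a double bond, and C4-C6 is a double bond where the left-hand side has a triple bond.

The one changed group is the substituent on C4: a hydrogen in the hydrogen member, and in the oxazol-2-yl member a five-membered ring attached through the carbon between its oxygen and nitrogen. On both sides it sits directly on an atom whose bonds change: on the left on an alkyne carbon, on the right on an alkene carbon that also holds the new C5-C4 bond.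

What is compared throughout is the electronic reaction energy in the gas phase; the structures of reactants and products were optimised once, at B3LYP-D3(BJ)/def2-SVP, and both levels use them; either member's reaction energy is a difference between the separate, relaxed molecules of the two sides: right-hand side less left-hand side; which member has the lower, that is the more negative, reaction energy is said only for differences above 1.0 kcal/mol.

The reaction energies at B3LYP/def2-SVP are -31.8 kcal/mol (the hydrogen member) and -27.6 kcal/mol (the oxazol-2-yl member); the hydrogen member's reaction energy is the lower of the two, by 4.2 kcal/mol.

For the reaction energy at B3LYP-D3(BJ)/def2-SVP the calculation returns -38.8 kcal/mol for the hydrogen member and -37.4 kcal/mol for the oxazol-2-yl member; the hydrogen member's reaction energy is the lower of the two, by 1.4 kcal/mol.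

On paper, the oxazol-2-yl member's reaction forwards and the hydrogen member's backwards add up to an exchange, whose energy is the oxazol-2-yl member's reaction energy less the hydrogen member's.

As the level changes, the hydrogen member's reaction energy shifts by -7.0 kcal/mol, the oxazol-2-yl member's by -9.8 kcal/mol: the difference goes from +4.2 kcal/mol to +1.4 kcal/mol, a change of 2.8 kcal/mol.

For this class the count runs over 550 pairs, which draw on 320 reactions: 1.2 kcal/mol is the median size of a difference's change, 8.9 kcal/mol that of a reaction energy's shift; in eight pairs out of ten the change is 2.3 kcal/mol or less; 433 pairs can be ranked at B3LYP/def2-SVP, and at B3LYP-D3(BJ)/def2-SVP the ranking is unchanged in 377, reversed in 4 and lost, as too close, in 52; the pairs counted for the class include this pair.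

Looking ahead to the next pair of this class, take the difference at B3LYP-D3(BJ)/def2-SVP to be its value at B3LYP/def2-SVP: within 2.3 kcal/mol of that value eight times out of ten; of the 433 ranked pairs the ranking survives in 377; one reaction energy alone shifts by 8.9 kcal/mol in the median, at least double the 1.2 kcal/mol of a difference; agreement between the two settings is counted; the accuracy of either level is a separate matter.

This pair's own difference changes by 2.8 kcal/mol between the two settings, outside the rule's 2.3 kcal/mol; and the hydrogen member keeps the lower reaction energy from B3LYP/def2-SVP to B3LYP-D3(BJ)/def2-SVP.

How often such an estimate holds was counted on some computed cases of the class; for further cases it may hold less often.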